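`C[C:7](=[O:6])[C:4](C1OCCO1)=[C:5]=[O:3].C[CH:1]=[O:8]>>C[C:7]1=[C:4](C2OCCO2)[C:5](=[O:3])[O:8][C@@H:1](C)[O:6]1`

`C[C:7](=[O:6])[C:4](C1CCCC1)=[C:5]=[O:3].C[CH:1]=[O:8]>>C[C:7]1=[C:4](C2CCCC2)[C:5](=[O:3])[O:8][C@@H:1](C)[O:6]1`

The two reactions shown share their class: either one, taken from left to right as drawn, is a [4+2] cycloaddition of an alpha-oxoketene with a carbonyl compound to a 1,3-dioxin-4-one.

Both reactions have acetaldehyde as one of the two molecules on the left-hand side, and in both the other molecule is a ketene whose carbon C4 bears an acetyl group. In the 1,3-dioxolan-2-yl member C4 also carries a 1,3-dioxolan-2-yl ring; in the cyclopentyl member it carries a cyclopentyl ring. The right-hand side of each reaction is one molecule, built on a six-membered ring with two oxygen atoms in it. The right-hand side has two bonds that the left-hand side lacks, O6-C1 and C5-O8: the acetyl oxygen is now joined to the aldehyde carbon, and the aldehyde oxygen to the ketene carbon C5. In both members C7-C4 rises to a double bond, while O6-C7, C4-C5 and C1-O8 each drops to a single bond. The one group that is changed is the ring on C4: the two oxygen atoms flanking the attachment carbon in the 1,3-dioxolan-2-yl member are two methylene units in the cyclopentyl member. That group sits directly on C4, an atom whose bonds change. On the left-hand side C4 stands between C7 and C5; on the right-hand side C4 belongs to the new ring, with the group outside that ring.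

Both reaction energies are defined alike: the difference between the separate, relaxed molecules of the two sides, with the left-hand side subtracted; reaction energies are ranked with their signs, the more negative being the lower, and not ranked at 1.0 kcal/mol or less apart; the four reaction energies are computed at B3LYP-D3(BJ)/def2-SVP for the gas phase; neither kind of energy has structures of its own: structures and harmonic frequencies are those of B3LYP-D3(BJ)/def2-SVP; each free energy is that of ideal gases at 1 atm and 298.15 K; a product that is one molecule has less free motion than the two reactants had, and only the free energy counts that loss of entropy.

In electronic energy the 1,3-dioxolan-2-yl member shows a reaction energy of -34.6 kcal/mol, the cyclopentyl member one of -34.4 kcal/mol: too close to call, the difference being 0.2 kcal/mol.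

In free energy, -15.7 kcal/mol is computed as the reaction energy of the 1,3-dioxolan-2-yl member, -13.8 kcal/mol as that of the cyclopentyl member: the 1,3-dioxolan-2-yl member is lower in reaction energy by 1.9 kcal/mol.

The difference, the cyclopentyl member's reaction energy less the 1,3-dioxolan-2-yl member's, is what a formal exchange would cost or give: the cyclopentyl member's reaction forwards together with the 1,3-dioxolan-2-yl member's backwards.

As the kind of energy changes, the 1,3-dioxolan-2-yl member's reaction energy shifts by +18.9 kcal/mol, the cyclopentyl member's by +20.6 kcal/mol: the difference goes from +0.2 kcal/mol to +1.9 kcal/mol, a change of 1.7 kcal/mol.

From 468 reactions of this class 824 pairs were formed and counted: signs aside, the median is 19.7 kcal/mol for a reaction energy's shift and 0.4 kcal/mol for a difference's change, and 0.8 kcal/mol bounds the change in eight pairs out of ten; of 551 pairs with a lower member in electronic energy, that member is still the lower in free energy in 498, the other one in 3, and the call is too close in 50; this pair is one of the pairs counted for the class.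

In the case of one more pair from this class, the difference in free energy can be put equal to the one in electronic energy, a rule that is off by 0.8 kcal/mol or less eight times out of ten; in 498 of the 551 ranked pairs the lower member stays the same; a difference changes by 0.4 kcal/mol in the median, a reaction energy on its own shifts by 19.7 kcal/mol: at least twice as much; the accuracy of the harmonic treatment is not what these counts test.

In this pair the difference changes by 1.7 kcal/mol, outside the rule's 0.8 kcal/mol; no ranking can be given in electronic energy; in free energy the 1,3-dioxolan-2-yl member is the lower.

How often such an estimate holds was counted on some computed cases of the class; for further cases it may hold less often.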